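Take `C[C@@:6]12[C@H]([N+](=O)[O-])[C@@H](C(F)(F)F)[C@@H:1]([CH:9]=[N:3]1)[N:5]=[N:2]2` as drawn. C6 carries a methyl group and is bonded to the carbon with the nitro group. C1 carries a hydrogen and is bonded to the carbon with the trifluoromethyl group. N2 and N5 form one bridge between C6 and C1, and N3 and C9 form another. The step takes this molecule to `C[C:6]1=[N:3][CH:9]=[CH:1][C@H](C(F)(F)F)[C@H]1[N+](=O)[O-]` and `[N:5]#[N:2]`. Two bonds break, C6-N2 and N5-C1, and N2 and N5 leave as dinitrogen. In the remaining ring, C6-N3 rises to a double bond, C1-C9 rises to a double bond, and C9-N3 drops to a single bond; outside it, N2-N5 rises to a triple bond.

A sceptic asks for more than one figure here. How high is the saddle point? Measured from where? Does the height survive a change of method on the same structures? And what happens once a continuum surrounds the molecule?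

To fix the terms of the count, the level is ωB97M-V/def2-TZVP//B3LYP-D3(BJ)/def2-SVP in the gas phase and the energies are given in electronic energy, unless something else is named; a barrier is counted from the reactant at its lowest located minimum. For the height of the saddle point, the calculation gives a 9.4 kcal/mol barrier in electronic energy above the reactant at its lowest located minimum at ωB97M-V/def2-TZVP//B3LYP-D3(BJ)/def2-SVP in the gas phase.

Where else can a count begin? One molecule enters the step, so separated partners play no part. The path through the saddle point ends, on the reactant side, in a minimum, and that is a starting point of its own. Measured from there, the step presents a 9.4 kcal/mol barrier in electronic energy above the minimum at the reactant end of the path at ωB97M-V/def2-TZVP//B3LYP-D3(BJ)/def2-SVP in the gas phase.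

Now the method. What do other levels give for identical structures? Keeping the structures of the saddle point and of the minima on both sides as B3LYP-D3(BJ)/def2-SVP gave them, the barrier in electronic energy above the reactant at its lowest located minimum in the gas phase is 6.0 kcal/mol at B3LYP-D3(BJ)/def2-SVP, 4.7 kcal/mol at B3LYP-D3(BJ)/def2-TZVP, 8.8 kcal/mol at M06-2X/6-31G(d), 8.4 kcal/mol at PBE0-D3(BJ)/def2-TZVP and 9.4 kcal/mol at ωB97M-V/def2-TZVP.

What does each change amount to, one comparison at a time? Set against B3LYP-D3(BJ)/def2-SVP, B3LYP-D3(BJ)/def2-TZVP//B3LYP-D3(BJ)/def2-SVP lowers the barrier, counted from the reactant at its lowest located minimum, by 1.3 kcal/mol, both in electronic energy in the gas phase. A further comparison uses the same reference: set against B3LYP-D3(BJ)/def2-SVP, M06-2X/6-31G(d)//B3LYP-D3(BJ)/def2-SVP raises the barrier, counted from the reactant at its lowest located minimum, by 2.8 kcal/mol, both in electronic energy in the gas phase. The remaining one is this: set against B3LYP-D3(BJ)/def2-SVP, PBE0-D3(BJ)/def2-TZVP//B3LYP-D3(BJ)/def2-SVP raises the barrier, counted from the reactant at its lowest located minimum, by 2.4 kcal/mol, both in electronic energy in the gas phase.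

All of this treats the molecule alone. What does a surrounding continuum do? Two models of one solvent come next. Going from the gas phase to a conductor-like polarizable continuum model of acetonitrile at B3LYP-D3(BJ)/def2-SVP, in electronic energy, raises the barrier, counted from the reactant at its lowest located minimum, by 1.8 kcal/mol. With the second model, going from the gas phase to the SMD (solvation model based on density) continuum model of acetonitrile at B3LYP-D3(BJ)/def2-SVP, in electronic energy, raises the barrier, counted from the reactant at its lowest located minimum, by 2.2 kcal/mol. Then comes another solvent, again with two models. Going from the gas phase to a conductor-like polarizable continuum model of toluene at B3LYP-D3(BJ)/def2-SVP, in electronic energy, moves the barrier, counted from the reactant at its lowest located minimum, by 1.0 kcal/mol, which counts as about the same. With its second model, going from the gas phase to the SMD (solvation model based on density) continuum model of toluene at B3LYP-D3(BJ)/def2-SVP, in electronic energy, moves the barrier, counted from the reactant at its lowest located minimum, by 0.9 kcal/mol, which counts as about the same.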